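`c1c(c(cc[n:3]1)-c1cn[nH]c1)COc1c(cc(OC)nc1)C=O.C=C[CH2:8][Br:5]`

Bonds to keep straight: N3-C8 and C8-Br5, in `c1c(c(cc[n:3]1)-c1cn[nH]c1)COc1c(cc(OC)nc1)C=O.C=C[CH2:8][Br:5]>>C=C[CH2:8][n+:3]1ccc(c(COc2c(cc(nc2)OC)C=O)c1)-c1c[nH]nc1.[Br-:5]`. N3-C8 forms and C8-Br5 breaks. C8 is the methylene carbon of the allyl bromide, bonded to Br5. N3 is the ring nitrogen of the substrate. That ring also carries the ether link and a pyrazole ring. On the left stand two neutral molecules; on the right N3 bears a formal positive charge and bromide stands alone as an anion. In kind, the step is a halide displacement at carbon by a pyridine-type ring nitrogen.

What I want pinned down: how high is the barrier of this step, and which number do I mean when I write "the barrier"? One saddle point can carry several correct numbers. Two things to fix each time: which kind of energy, and which zero?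

Convention for these notes: values are gas-phase electronic energy, counted from the separated molecules, if nothing else is said. The neural network potential OrbMol v2 supplied both geometries and energies. For this step the computation gives a barrier of 26.2 kcal/mol, in electronic energy, above the separated molecules. The path started from one starting conformer.

Next kind of energy. Note to self on the low modes: in Grimme's treatment each vibration's entropy lies between that of a harmonic oscillator and that of a free rotor, the softer the vibration the closer to the rotor, while zero-point energy and enthalpy stay harmonic. In free energy (Grimme's treatment of low modes, 298 K, 1 atm), the barrier counted from the isolated molecules lies 13.8 kcal/mol higher than in electronic energy. This gives the step a barrier of 40.0 kcal/mol, in free energy, above the separate molecules.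

Now the other zero. The two partners also have a minimum on the reactant side where they lie together, and a barrier can be counted from there. How far apart are the two zeros? Counting from the complex of both partners instead of the separated molecules adds 7.9 kcal/mol to the electronic barrier. Written out, the step has a barrier of 34.1 kcal/mol, in electronic energy, above the two partners' complex. Next to it stands a barrier of 34.3 kcal/mol, in free energy, above the partners' complex. The potential approximates ωB97M-V in def2-TZVPD.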